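`[CH2:1]=[O+:8][O-:9].Fc1cc(F)cc(C[OH:2])c1`

The carbon C1 of the carbonyl oxide `[CH2:1]=[O+:8][O-:9]` carries two hydrogen atoms as its sole substituents and is doubly bonded to O8, the central oxygen, which bears the formal positive charge. The terminal oxygen O9 bears the formal negative charge and is joined to O8 alone. The partner `Fc1cc(F)cc(C[OH:2])c1` is a primary benzylic alcohol. Its oxygen O2 carries the hydrogen H2 and a methylene group, and that methylene group is attached to a benzene ring. This ring has six carbon atoms and two fluorine atoms, each fluorine meta to the ring carbon that bears the methylene group and meta to the other fluorine. No ring atom is bonded to O2, since the methylene carbon lies between them. Written as one step, the reaction is `[CH2:1]=[O+:8][O-:9].Fc1cc(F)cc(C[OH:2])c1>>Fc1cc(F)cc(C[O:2][CH2:1][O:8][OH:9])c1`. As drawn, from left to right, this step is a gas-phase addition of the O-H bond of a single water or alcohol molecule across a carbonyl oxide.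

Two bonds form and one breaks. C1-O2 forms, joining the alcohol oxygen to the carbon of the carbonyl oxide. O9-H2 forms, placing the hydrogen on the terminal oxygen. O2-H2 breaks, removing that hydrogen from the alcohol oxygen. In the same step, C1-O8 drops to a single bond, and the formal charges on O8 and O9 are gone. The product `[OH:9][O:8][CH2:1][O:2]Cc1cc(F)cc(F)c1` holds the benzylic methylene carbon, O2, C1, O8, O9 and H2 in one unbranched chain. In that chain, C1 stands between the two oxygen atoms O2 and O8 and keeps its two hydrogen atoms. O2 is now bonded to two carbon atoms, the benzylic carbon and C1, and O9 ends the chain as the hydroxyl oxygen of a hydroperoxide. H2 thus passes between two oxygen atoms that are bonded to each other on neither side of the reaction; in the product, the connection between them runs through C1 and O8. The benzene ring, its two fluorine atoms and the benzylic methylene group keep the same connections on both sides. Every atom of the two reactants stands in the product, and no fragment is lost.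

A bond's progress is the share made of its change in Wiberg bond order from end to end of the path; the energies, electronic, in the gas phase, at B3LYP-D3(BJ)/def2-SVP, count from the complex of the two partners. The step has a barrier of 7.9 kcal/mol and a reaction energy of -39.2 kcal/mol. At the saddle point C1-O2 measures 2.01 Å (bond order 0.34), O9-H2 measures 1.49 Å (bond order 0.26) and O2-H2 measures 1.06 Å (bond order 0.62). The 79 steps of its class, computed alike, have a median of 27% for how far the three forming and breaking bonds have come at the saddle point, and eight of ten lie between 20% and 32%; here it is 23% on the mean: this step lies inside that span. These steps split at their median reaction energy, -31.0 kcal/mol: the more downhill half has its saddle points at a median of 23%, the other half at 29%: in this class the bonds have come less far at the saddle points of the more downhill steps; this step is of the more downhill half. Three classes, computed alike and ordered by their median reaction energies, each with that median and, behind it, the median of how far the bonds have come at its saddle points: 42 steps of the kind a 1,3-dipolar cycloaddition of a nitrile imine to an imine: -52.4 kcal/mol, 21%; this step's own class, 79 steps: -31.0 kcal/mol, 27%; 181 steps of the kind a 1,3-silyl shift of an allylsilane: +4.2 kcal/mol, 51%. A next step of this step's class has 7 points to allow for around the class's median: eight of ten or more of its steps keep within that; less far the more downhill that next step is.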